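`Fc1ccc(C[S@H+:9][SiH2-:2])cc1>>Fc1ccc(C[S:9][SiH3:2])cc1`

`c1ccc(CC[S@H+:9][SiH2-:2])cc1>>c1ccc(CC[S:9][SiH3:2])cc1`

One class holds both reactions shown: taken from left to right as drawn, either one is a shift of a hydrogen from sulfur to silicon in the Lewis adduct of a silylene with a single thiol molecule, the second half of the insertion into the S-H bond, computed in the gas phase.

Both reactions share the same reacting atoms, S9, Si2 and H9, and each has a single molecule on either side. On the left-hand side of the 4-fluorophenyl member and of the benzyl member, S9 is bonded to Si2 and H9 and bears a formal positive charge, while Si2 bears a formal negative charge and two further hydrogens. On the right-hand side stands a neutral molecule in which Si2 carries three hydrogens, the former H9 among them. The right-hand side has the Si2-H9 bond, which the left-hand side lacks, and the S9-H9 bond is lost; these are the same two bonds in both members. The one group that differs is the substituent on the methylene carbon bonded to S9. In the 4-fluorophenyl member that carbon bears a 4-fluorophenyl ring; in the benzyl member it bears a benzyl group. On both sides of each reaction, this group sits further off from the atoms whose bonds change: one methylene carbon stands between it and S9, and Si2 lies beyond S9.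

Neither the level nor the medium changes: each number is a reaction energy at B3LYP-D3(BJ)/def2-SVP in the gas phase; lower means more negative or less positive, and a lower member is named only where the two differ by more than 1.0 kcal/mol; for both members the reaction energy is taken between the reactant and the product, each at its lowest located minimum, right-hand side less left-hand side; neither kind of energy has structures of its own: structures and harmonic frequencies are those of B3LYP-D3(BJ)/def2-SVP; the conditions behind a free energy are an ideal gas at 1 atm for each molecule, and 298.15 K. In electronic energy the reaction energy of the 4-fluorophenyl member is -43.7 kcal/mol and that of the benzyl member -42.1 kcal/mol; the difference comes to 1.6 kcal/mol, and the lower value belongs to the 4-fluorophenyl member. For the reaction energy in free energy the calculation returns -42.6 kcal/mol for the 4-fluorophenyl member and -40.5 kcal/mol for the benzyl member; the difference comes to 2.1 kcal/mol, and the lower value belongs to the 4-fluorophenyl member. Subtracting the 4-fluorophenyl member's reaction energy from the benzyl member's gives the energy of a formal exchange: the benzyl member's reaction forwards, the 4-fluorophenyl member's backwards. The step from electronic energy to free energy changes the reaction energy of the 4-fluorophenyl member by +1.1 kcal/mol and that of the benzyl member by +1.6 kcal/mol; the difference was +1.6 kcal/mol and becomes +2.1 kcal/mol: a change of 0.5 kcal/mol. Within the class (123 counted pairs from 117 reactions), 0.6 kcal/mol is the median size of a difference's change, 1.2 kcal/mol that of a reaction energy's shift; in eight pairs out of ten the change is 1.3 kcal/mol or less; ranking is possible in electronic energy for 60 pairs: in free energy the ranking comes out the same in 30, opposite in none, too close to call in 30; this pair was itself counted for the class. Looking ahead to the next pair of this class, take the difference as it stands in electronic energy and use that value in free energy: eight pairs out of ten stay within 1.3 kcal/mol; of the 60 ranked pairs the ranking survives in 30; one reaction energy alone shifts by 1.2 kcal/mol in the median, at least double the 0.6 kcal/mol of a difference; agreement between the two settings is counted; the accuracy of the harmonic treatment is a separate matter. In this pair the difference changes by 0.5 kcal/mol, within the rule's 1.3 kcal/mol; the 4-fluorophenyl member stays the lower member, in electronic energy and in free energy.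

How often such an estimate holds was counted on some computed cases of the class; for further cases it may hold less often.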